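Two bonds have to be made in `C[CH:6]=[N+:5]=[N-:9].C1C[CH:4]=[C:2](C2OCCO2)C1>>C[C@@H:6]1[N:5]=[N:9][C@H:4]2CCC[C@@:2]12C1OCCO1`: C6-C2 and N9-C4. C6-N5 drops to a single bond and C2-C4 drops to a single bond, while no bond breaks as drawn. As drawn, from left to right, this step is a 1,3-dipolar cycloaddition of a diazo compound to an alkene.

In the diazo compound, C6, N5 and N9 are joined in a chain. C6 bears a methyl group and one hydrogen, N5 carries a formal positive charge and N9 a formal negative one. In the alkene, C2 and C4 are the doubly bonded carbons of a five-membered carbocycle. C4 bears one hydrogen, and C2 carries a second five-membered ring, attached through the carbon that lies between its two oxygen atoms.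

The ends of the chain, C6 and N9, are the atoms that take on new neighbours, and N5, in the middle, takes on none. C6, N5, N9, C4 and C2 therefore make up a new five-membered ring, which shares C2 and C4 with the carbocycle. In the drawn product, C2 has four carbon neighbours: C4, C6, a ring methylene and the carbon between the two oxygens. C4 carries N9, C2, a ring methylene and one hydrogen. C6 carries N5, C2, its methyl group and one hydrogen.

For the energy of this change, the drawing gives way to the calculation. Throughout, unless something else is named, barriers are counted from the complex of the two partners and given in electronic energy, in the gas phase, at B3LYP-D3(BJ)/def2-SVP. Bond orders are Wiberg bond orders in the IAO basis.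

The atoms to watch on the climb are C6 and C2 on one side, N9 and C4 on the other. 24% into the stretch of the path in which the bonds change, the electronic energy at B3LYP-D3(BJ)/def2-SVP in the gas phase stands at 13.6 kcal/mol above the complex of the two partners; C6-C2 is 2.46 Å long (bond order 0.17), N9-C4 is 2.38 Å long (0.16).

Where does the transition state lie? The transition state is reached at 38% of the stretch of the path in which the bonds change. How high does the path stand there? The calculation finds a 15.8 kcal/mol barrier above the complex of the two partners, in electronic energy at B3LYP-D3(BJ)/def2-SVP in the gas phase. Beside it stands an 18.3 kcal/mol barrier above the complex of the two partners, in electronic energy at ωB97M-V/def2-TZVP//B3LYP-D3(BJ)/def2-SVP in the gas phase. How far have the two forming bonds come at that point? Early or late is judged here by the bond orders: on average the two forming bonds have come 32% of their way at the transition state (early under 40%, late over 60%), which makes it early; the place on the way, in per cent of the stretch, is a second measure. The path has a single stage.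

Past the transition state, the atoms to watch are again C6, C2, N9 and C4. 76% into the stretch of the path in which the bonds change, the electronic energy at B3LYP-D3(BJ)/def2-SVP in the gas phase stands at 2.6 kcal/mol below the complex of the two partners; C6-C2 is 1.88 Å long (bond order 0.79), N9-C4 is 1.86 Å long (0.74). The point at 76% of that stretch is not the path's end: its energy stands 29.3 kcal/mol above the minimum at the product end of the path. For the whole path there is a reaction energy that comes to -31.9 kcal/mol between the minima at the two ends of the path, in electronic energy at B3LYP-D3(BJ)/def2-SVP in the gas phase. On the same geometries the more reliable ωB97M-V/def2-TZVP gives this step a reaction energy of -39.3 kcal/mol.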